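Take the drawing first: `C[S:2]CCCC#N.C[C:3](=[O:9])[O:8][OH:7]>>C[S@@:2](CCCC#N)=[O:7].C[C:3]([OH:9])=[O:8]`. S2 sits between a methyl group and a chain of three methylene groups that ends in a cyano group, and it carries no oxygen on the left of the arrow. In the other molecule, C3 holds a methyl group, is double-bonded to O9 and single-bonded to O8. O8 is joined to O7, and O7 carries H7, so two oxygens stand in a row on C3. On the right of the arrow, O7 stands on S2, the former H7 stands on O9, and O8 stays on C3. Four bonds are drawn as changing: S2-O7 and H7-O9 form, while O7-H7 and O7-O8 break. The drawing also swaps the roles of the two carbon-oxygen bonds at C3: O8-C3 rises to a double bond and C3-O9 drops to a single bond. The cyano group at the far end of the chain is drawn alike on both sides.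

Two things stay open from the drawing alone: where the transition state lies on the way, and how the changes at O7 and H7 are timed against each other.

The step drawn here, read from left to right, is an oxidation of a sulfide or thiophene at sulfur by a peracid. The barrier is computed for the neutral sulfide and the neutral peracid in the gas phase, so it gives no rate, and this step alone does not show how a sulfide compares with its sulfoxide.

Two conventions for all that comes. Energies are given in electronic energy at B3LYP-D3(BJ)/def2-SVP in the gas phase and a barrier is counted from the complex of the two partners, unless something else is named. The bond orders are of Wiberg's kind, in the IAO basis.

Now watch S2, O7 and O8 as the calculation walks the path: the point at 3% of the stretch of the path in which the bonds change has an electronic energy at B3LYP-D3(BJ)/def2-SVP in the gas phase of 7.0 kcal/mol above the complex of the two partners, with 2.52 Å for S2-O7 (bond order 0.10), 1.79 Å for H7-O9 (0.09), 0.99 Å for O7-H7 (0.75), 1.50 Å for O7-O8 (0.87).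

Where does the transition state lie? The transition state lies at 39% of the stretch of the path in which the bonds change. The height of that saddle point comes out as a 12.3 kcal/mol barrier at B3LYP-D3(BJ)/def2-SVP in the gas phase, in electronic energy, above the complex of the two partners. Beside it stands a 20.7 kcal/mol barrier at ωB97M-V/def2-TZVP//B3LYP-D3(BJ)/def2-SVP in the gas phase, in electronic energy, above the complex of the two partners.

How far have the four bonds come there? At the transition state the four forming and breaking bonds stand, on average, at 26% of their change in bond order; under 40% counts as early and over 60% as late, so it is early; the per cent of the stretch measures something else, the place on the way.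

And at that saddle point, how do the bonds at S2 and O8 compare with those at H7? At the transition state, S2-O7 is further along than O7-H7, and at the transition state, O7-O8 is further along than H7-O9.

Then the eye goes to H7, between O7 and O9: the point at 50% of the stretch of the path in which the bonds change has an electronic energy at B3LYP-D3(BJ)/def2-SVP in the gas phase of 11.8 kcal/mol above the complex of the two partners, with 2.06 Å for S2-O7 (bond order 0.55), 1.64 Å for H7-O9 (0.15), 1.01 Å for O7-H7 (0.71), 1.93 Å for O7-O8 (0.40).

At 50% of that stretch the path is not yet at its end: the energy there lies 55.1 kcal/mol above the minimum at the product end of the path. The whole step comes with a -43.3 kcal/mol reaction energy at B3LYP-D3(BJ)/def2-SVP in the gas phase, in electronic energy, between the minima at the two ends of the path.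

The path runs in one stage.

Do the bonds change together or one after the other? Along the path O7-H7 lags behind O7-O8, and along the path H7-O9 lags behind S2-O7. Along the path H7-O9 and O7-H7 change together.

At what place on the path does each bond reach the middle of its change? O7-O8 has made half of its change by 41% of the stretch of the path in which the bonds change, and S2-O7 has made half of its change by 51% of that stretch. H7-O9 has made half of its change by 88% of that stretch, and O7-H7 has made half of its change by 90% of that stretch. The def2-SVP basis is too small for the bonds of oxidised sulfur. This step's reaction energy is better taken from ωB97M-V/def2-TZVP, which on the same geometries gives -52.8 kcal/mol.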